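Start with the bonds in `CCCc1ccc(-[c:8]2[n:6][s:2][c:9](=O)[o:3]2)cc1>>CCCc1ccc([C:8]#[N+:6][S-:2])cc1.O=[C:9]=[O:3]`: C8-O3 and S2-C9 have to break, and those two breaks are all the cutting this step needs. Where do they fall in the reactant? Read `CCCc1ccc(-[c:8]2[n:6][s:2][c:9](=O)[o:3]2)cc1` from the left. A propyl group stands on a benzene ring, and at the para position that ring carries a five-membered ring through C8. Now walk round the small ring: C8 is bonded to N6, N6 to S2, S2 to C9, C9 to O3, and O3 closes back on C8. C9 also bears a carbonyl oxygen outside the ring.

What do you get when you cut the ring at those two bonds? You get two fragments. One holds C9, O3 and the carbonyl oxygen, and that is carbon dioxide, `O=[C:9]=[O:3]`. The other holds the aryl group, C8, N6 and S2, and that is the nitrile sulfide `CCCc1ccc([C:8]#[N+:6][S-:2])cc1`. Do you need to make a new bond? No: nothing forms between atoms that were apart, and the nitrogen-sulfur bond stays in place. What you need instead is a change of order at two bonds that survive. C9-O3, a single bond in the ring, rises to a double bond. C8-N6 ends as the triple bond drawn in the product. S2 keeps one bond, the one to N6, and carries a formal minus charge, with the formal plus charge on N6.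

So how high does the saddle point between these structures stand?

Each number in a solvent rests on single points at the gas-phase geometries, in electronic energy at B3LYP-D3(BJ)/def2-SVP, and is set against the gas phase; the barrier is counted from the minimum at the reactant end of the path; up to 0.5 kcal/mol counts as about the same. For this fragmentation the calculation finds a barrier of 33.5 kcal/mol in the gas phase. In acetonitrile the conductor-like model lowers the barrier by 1.4 kcal/mol and SMD lowers it by 1.7 kcal/mol. In toluene the conductor-like model lowers the barrier by 0.7 kcal/mol and SMD lowers it by 1.0 kcal/mol. The propyl group and the benzene ring stay as drawn on both sides of the arrow. Acetonitrile leaves the barrier 0.7 kcal/mol below where toluene leaves it, both in the conductor-like model. The charges are IAO charges. The labelled atoms are C8, N6, S2, C9 and O3, the atoms of the small ring as drawn in the reactant, and at them C8-O3 and S2-C9 break, and C8-N6 and C9-O3 rise in bond order. At the transition state the labelled atoms bear 0.19 e less charge, signs aside, than at the reactant end of the path. Take 100 steps computed alike whose labelled atoms bear over 0.10 e less charge, signs aside, at the transition state: acetonitrile in the conductor-like model lowers the barrier in 31 of them, leaves it about the same in 35 and raises it in 34; this step is among the 31 with the lower barrier; in SMD acetonitrile lowers this step's barrier. B3LYP-D3(BJ)/def2-SVP puts this step's gas-phase barrier too low: on the same geometries ωB97M-V/def2-TZVP gives 41.0 kcal/mol.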